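Notes to self on a blind forecast. What the forecaster could see: the drawn structures, the list of changing bonds, the level and medium, and the questions asked. What it did not see: any number from the calculation.

The structures as drawn. The reactant `C1[C@@H]2[C@H]1[O:5][CH2:4][O:9]2` has a five-membered ring that holds O5, C4 and O9, fused to a cyclopropane. C4 sits between the two oxygens and carries H4a and H4b. On the product side stand `C1[C@@H]2[C@H]1[O+:5]=[C-:4][O:9]2` and `[H][H]`. Reading the two drawings side by side: C4-H4a breaks, C4-H4b breaks, and H4a-H4b forms. All three changes sit at the one carbon, and the reacting atoms C4, H4a and H4b form a ring of three atoms at the transition state. In the drawn product C4 has a formal negative charge and O5 a formal positive one, and O5-C4 rises to a double bond.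

Now the forecaster's reasoning, kept short. The forecaster reasoned that the barrier could be built from two parts. It reasoned that the two oxygen neighbours would stabilise the carbene carbon by lone-pair donation, so the cost of reaching the product side should be smaller than for a simple alkylidene. The forecaster argued that the same stabilisation would make the carbene a poor electrophile, so the back reaction with the hydrogen molecule should have a barrier of its own. The forecaster thought that the forward barrier would be these two parts added. It expected the cyclopropane to matter little for C4. It also expected a pure functional with a small basis to give somewhat low barriers, so it should shade its number down a bit.

On the geometry, the forecaster pictured an unsymmetrical transition state. It expected H4b to stay closely attached to C4, while H4a would have moved out and would lean toward H4b. The pair should then look like a stretched hydrogen molecule sitting side-on over the carbene carbon. The forecaster thought that C4-H4a would be well beyond a normal bond, and that H4a-H4b would be not much longer than in the hydrogen molecule itself. The forecaster concluded that the transition state would be late, because it expected a strongly endothermic step and because it expected the bond between the two hydrogens to be largely formed.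

The data set of Grambow, Pattanaik and Green gives the saddle point and the energies at B97-D3/def2-mSVP: electronic energies in the gas phase, each side as the set optimised it, the molecules of a side together as one complex. Ours, at B3LYP-D3(BJ)/def2-SVP on the set's geometries, are the bond orders (Wiberg, IAO basis), the IAO charges and any energy named at that level. The set checked that the motion of the imaginary mode fits the bonds that change, and it reports no path followed down from the saddle point.

Geometry comes before energies. For reference, the optimised structures have a C4-H4a distance of 1.11 Å in the reactant and a C4-H4b distance of 1.10 Å. At the saddle point the outgoing hydrogen shows a C4-H4a distance of 1.85 Å at the transition state. On that length: the forecast of 1.65 Å for C4-H4a came out 0.20 Å too short. The other hydrogen has a C4-H4b distance of 1.13 Å. Between the two hydrogens the calculation finds an H4a-H4b distance of 1.24 Å, to set beside an H4a-H4b distance of 0.75 Å in the products' complex. The blind forecast of 0.95 Å for H4a-H4b at the transition state came out 0.29 Å too short.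

The charges are worth writing down in pairs. The reactant has H4a with a charge of 0.11 e in the reactant and H4b with a charge of 0.15 e. The saddle point has H4a with a charge of -0.21 e at the transition state and H4b with a charge of 0.20 e.

The saddle point itself is marked by a single imaginary frequency of 1296i cm-1.

Next the energies. The step comes with a reaction energy that comes to 41.1 kcal/mol. For the way back there is a 35.5 kcal/mol reverse barrier above the products' complex. In the forward direction the computed result is a 76.6 kcal/mol barrier above the reactant. For the height of the climb, the blind forecast of 88.0 kcal/mol for the barrier came out 11.4 kcal/mol too high.

Finally, how far has each bond come at the saddle point? By bond order, C4-H4a has made 36% of its change in bond order at the transition state, and C4-H4b has made 20% of its change in bond order. For the new bond, H4a-H4b has made 17% of its change in bond order. Across the set, the three forming and breaking bonds have made 24% of their change in bond order on average. As to where the transition state sits: the blind forecast that the transition state would be late does not hold: the transition state is early.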